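Notes to self, starting at the reactant end of the path, where nothing has started to change yet: two separate molecules, every bond as drawn. One is the pyrone `COC(=O)[c:2]1c(=O)o[cH:4][cH:7][cH:9]1`, the other is vinyl acetate `CC(=O)O[CH:3]=[CH2:6]`, and the product drawn for this step is `COC(=O)[C@@:2]12C(=O)O[C@@H:4]([CH:7]=[CH:9]1)[C@H:3](OC(C)=O)[CH2:6]2`. The step drawn here, read from left to right, is a Diels-Alder reaction of a 2-pyrone with an alkene.

Take the pyrone. Its ring has six atoms: C2, the lactone carbonyl carbon, the ring oxygen, C4, C7 and C9. Drawn with alternating bonds, it has a double bond between C2 and C9 and another between C7 and C4, joined through the single bond C9-C7. That run of four carbons is the diene. C2 carries the methyl ester group and is also bonded to the lactone carbonyl carbon, so this ring atom has two carbonyl carbons on it. C4 stands at the other end of the diene: it carries one hydrogen and is bonded to the ring oxygen. C9 and C7, the inner pair, carry one hydrogen each.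

Now the alkene. C3 carries one hydrogen and the oxygen of the acetoxy group. C6 is the methylene end, with two hydrogens and no other group.

Two bonds form: C2-C6 and C4-C3. The methylene end goes to the ester-bearing ring carbon, and the acetoxy-bearing carbon goes to the ring carbon next to the ring oxygen. No bond is drawn as breaking. C2-C9 drops to a single bond, C7-C4 drops to a single bond, C6-C3 drops to a single bond, and C9-C7 rises to a double bond.

In the product, C2 and C4 are the bridgeheads of a bicycle with three two-atom bridges: the lactone carbonyl carbon with the ring oxygen, C9 with C7, and C6 with C3. The lactone is intact in this step, and the methyl ester group on C2 and the acetoxy group on C3 come through unchanged. C2 now has four carbon neighbours: C6, C9, the ester carbon and the lactone carbonyl carbon. The drawing gives a defined configuration at C2, C4 and C3.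

At B3LYP-D3(BJ)/def2-SVP in the gas phase: electronic energies, counted from the complex of the two partners; a bond's progress is the share made of its change in Wiberg bond order between the path's two ends. This step's barrier is 26.4 kcal/mol and its reaction energy -15.7 kcal/mol. At the saddle point C2-C6 measures 2.18 Å (bond order 0.40) and C4-C3 measures 2.17 Å (bond order 0.40). On the mean the two forming bonds have come 42% of their way at the saddle point; the 181 steps of its class computed alike show a median of 40%, eight of ten between 37% and 43%: this step lies at the upper edge of that span, within a point of its end. Halved at the median of their reaction energies, -14.4 kcal/mol, these steps show a median of 40% at the saddle points of the more downhill half and of 41% in the other half: within a point of each other: in this class the two halves do not part; this step is of the more downhill half. Beside two other classes computed alike, from the most downhill on, each with its median reaction energy and the median of how far the bonds have come at its saddle points: 101 steps of the kind a gas-phase shift of a hydrogen from oxygen to silicon within the Lewis adduct of a silylene with a single water or alcohol molecule, the second half of the insertion into the O-H bond: -55.2 kcal/mol, 60%; this step's own class, 181 steps: -14.4 kcal/mol, 40%; 36 steps of the kind a [2+2] cycloreversion of a beta-lactam to an alkene and an isocyanate: +13.8 kcal/mol, 66%. In this step's class the bonds have come within 3 points of the class's median in eight of ten or more of the steps: so much to allow for on a next step of the class. On the same geometries the more reliable ωB97M-V/def2-TZVP gives this step a reaction energy of -24.6 kcal/mol. At ωB97M-V/def2-TZVP the median reaction energy for this step's class would be about -21 kcal/mol in place of -14.4 kcal/mol.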